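A: Start with what the forecaster had in hand: the structures, the bonds that change, the level, the medium and the question. What it lacked was every number of the calculation.

B: Then let me see what it saw.

A: The step, with labels on the reacting atoms, is `CO/[CH:8]=[CH:4]/COC/[CH:2]=[C:9](\C(F)(F)F)[CH:1]=[CH2:6]>>CO[C@@H:8]1[CH2:6][CH:1]=[C:9](C(F)(F)F)[C@H:2]2COC[C@H:4]21`. The step drawn here, read from left to right, is an intramolecular Diels-Alder reaction.

B: Read the drawing for me. Which atoms carry what?

A: C6 is double-bonded to C1, and C9 is double-bonded to C2, with a single bond joining C1 to C9. The trifluoromethyl group stands on C9. C8 is double-bonded to C4, and C8 bears the methoxy group. A tether of two methylene groups around an ether oxygen joins C4 to C2.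

B: What has to change?

A: Two bonds form, C6-C8 and C2-C4. C1-C9 rises to a double bond. C6-C1, C9-C2 and C8-C4 each drops to a single bond. The product holds a six-membered ring of carbon fused to a five-membered ring with the ether oxygen in it.

B: How did the forecaster read the electrons?

A: The forecaster reasoned that the trifluoromethyl group would drain the four-carbon unit and that the methoxy group would enrich the other double bond. It expected C4 to be the nucleophilic end.

B: And the tether?

A: The forecaster argued that the short tether would also bring C4 toward C2. It expected positive charge to build at C8 and negative charge to spread over C9, C1 and C6. It concluded that polarisation and tether would point the same way, with C2-C4 short and C6-C8 long at the transition state.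

B: Did it commit itself on the height of the barrier?

A: It thought that the intramolecular setup would remove entropic cost and that the dispersion-corrected functional would favour the compact transition state. It expected the eclipsed-like tether and the moderate polarisation to add to the barrier.

B: And the look of the saddle point?

A: The forecaster judged it central, given the long C6-C8 it expected and the charge transfer it anticipated.

B: Now the calculation. What stands between C6 and C8 in the optimised saddle point?

A: The optimised structure has a C6-C8 distance of 2.33 Å at the transition state. The forecast of 2.58 Å for C6-C8 is 0.25 Å longer than the calculated value.

B: And on the tethered side?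

A: There the saddle point shows a C2-C4 distance of 2.17 Å. The forecast of 2.12 Å for C2-C4 is 0.05 Å shorter than the calculated value and counts as a hit. The path closes with a C6-C8 distance of 1.54 Å at the product end of the path and a C2-C4 distance of 1.55 Å.

B: How high is the climb to that structure?

A: The level is B3LYP-D3(BJ)/def2-TZVP//B3LYP-D3(BJ)/def2-SVP in the gas phase and the energies are given in free energy (low modes after Grimme, 1 atm), unless something else is named; a barrier is counted from the minimum at the reactant end of the path. On the geometries optimised at B3LYP-D3(BJ)/def2-SVP, the saddle point's and those of the minima on both sides, the barrier in free energy (low modes after Grimme, 1 atm) above the minimum at the reactant end of the path in the gas phase comes to 25.4 kcal/mol at B3LYP-D3(BJ)/def2-SVP, 25.4 kcal/mol at B3LYP-D3(BJ)/6-31G(d), 27.6 kcal/mol at M06-2X/6-31G(d), 31.3 kcal/mol at ωB97X-D/6-311+G(d,p) and 27.8 kcal/mol at B3LYP-D3(BJ)/def2-TZVP. The blind forecast of 25.5 kcal/mol for the barrier in free energy (low modes after Grimme, 1 atm) above the minimum at the reactant end of the path at B3LYP-D3(BJ)/def2-TZVP//B3LYP-D3(BJ)/def2-SVP in the gas phase lies 2.3 kcal/mol under the calculated value.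

B: What does the step yield overall?

A: The step as a whole comes to a reaction energy of -21.1 kcal/mol in free energy (low modes after Grimme, 1 atm) between the minima at the two ends of the path at B3LYP-D3(BJ)/def2-TZVP//B3LYP-D3(BJ)/def2-SVP in the gas phase.

B: And with a continuum medium around the molecule?

A: Going from the gas phase to the SMD (solvation model based on density) continuum model of toluene at B3LYP-D3(BJ)/def2-SVP, in electronic energy, moves the barrier, counted from the reactant at its lowest located minimum, by 0.7 kcal/mol, which counts as about the same. With the other medium, going from the gas phase to the SMD (solvation model based on density) continuum model of acetonitrile at B3LYP-D3(BJ)/def2-SVP, in electronic energy, lowers the barrier, counted from the reactant at its lowest located minimum, by 1.5 kcal/mol.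

B: Does the path stop anywhere on the way?

A: The path runs in one stage.

B: That leaves the look of the transition state.

A: Charges are IAO charges and bond orders are Wiberg bond orders in the IAO basis, at B3LYP-D3(BJ)/def2-SVP. The saddle point has C6-C8 with a bond order of 0.31 at the transition state and C2-C4 with a bond order of 0.39. The drawn double bonds show C6-C1 with a bond order of 1.55, C9-C2 with a bond order of 1.40 and C8-C4 with a bond order of 1.41. Next comes C1-C9 with a bond order of 1.34.

B: Put the two new bonds on a scale for me.

A: C6-C8 stands at 32% of its change in bond order, and C2-C4 stands at 40% of its change in bond order. On average the two forming bonds stand at 36% of their change in bond order. The blind forecast that the transition state would be central does not hold: the transition state is early. For steps of this kind the more reliable ωB97M-V/def2-TZVP puts the reaction energy about 9 kcal/mol lower than B3LYP-D3(BJ)/def2-TZVP does, which would make it about -30 kcal/mol in free energy for this step.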